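A forecaster looking at this step had the drawing in front of it, `N[CH2:3][NH:8][C:1](=O)O>>[H]/[N:8]=[CH:3]\N.O=[CH:1]O`, and the list of bonds that change. It had no number from the calculation. In the drawing, C3 carries H3, a free amino group and N8. N8 links C3 to C1, and C1 bears a carbonyl oxygen and a hydroxyl group. The step has to carry H3 across from C3 to C1: C1-H3 forms, C3-H3 and N8-C1 break, and C3-N8 rises to a double bond. The reacting atoms C3, H3, C1 and N8 make up a ring of four atoms.

The forecaster reasoned that a hydrogen crossing so tight a ring could not overlap well with both carbons at once. It reasoned that this should put a penalty on the step. The forecaster argued that the two nitrogens on C3 should ease the cost, since their lone pairs could stabilise positive character as H3 left with hydride-like character. The lone pair on N8 was expected to become the new carbon-nitrogen pi bond readily. C1 should accept the hydrogen reasonably well, but lengthening N8-C1 would be costly. The forecaster concluded that the cost of the ring and the help at C3 would settle the barrier between them. The forecaster pictured H3 roughly midway between the two carbons. The new C1-H3 bond was expected to be the longer of the two bonds to H3, and the transition state should be neither early nor late but central.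

Now for the computed step. The transition state is a true saddle point, with a single imaginary frequency of 1049i cm-1. How high does it lie? Energies are given in electronic energy at M06-2X/def2-TZVP//B3LYP-D3(BJ)/def2-SVP in the gas phase, unless something else is named, and a barrier is counted from the minimum at the reactant end of the path. For this step the calculation gives a barrier of 85.8 kcal/mol in electronic energy above the minimum at the reactant end of the path at M06-2X/def2-TZVP//B3LYP-D3(BJ)/def2-SVP in the gas phase. The blind forecast of 62.0 kcal/mol for the barrier in electronic energy above the minimum at the reactant end of the path at M06-2X/def2-TZVP//B3LYP-D3(BJ)/def2-SVP in the gas phase came out 23.8 kcal/mol too low. The whole step carries a reaction energy in electronic energy between the minima at the two ends of the path at M06-2X/def2-TZVP//B3LYP-D3(BJ)/def2-SVP in the gas phase that comes to 22.8 kcal/mol.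

Next, the hydrogen on its way across. The bond that H3 leaves comes with two values, C3-H3 measuring 1.10 Å at the reactant end of the path and C3-H3 measuring 1.72 Å at the transition state. The forecast of 1.35 Å for C3-H3 came out 0.37 Å too short. For the bond that H3 moves into, the optimised structures have C1-H3 measuring 1.11 Å at the product end of the path and C1-H3 measuring 1.33 Å at the transition state. The forecast of 1.45 Å for C1-H3 came out 0.12 Å too long. C3-H3 at the transition state, 1.72 Å, is longer than C1-H3, 1.33 Å. On the nitrogen side of the ring, the values are N8-C1 measuring 1.36 Å at the reactant end of the path and N8-C1 measuring 1.52 Å at the transition state.

How far has each bond come? By bond order is meant the Wiberg bond order in the IAO basis, by charge the IAO charge, at B3LYP-D3(BJ)/def2-SVP. The transition state has C1-H3 with a bond order of 0.55 at the transition state and C3-H3 with a bond order of 0.24. The other two ring bonds show N8-C1 with a bond order of 0.81 and C3-N8 with a bond order of 1.19. C3-H3 stands at 74% of its change in bond order, and C1-H3 stands at 63% of its change in bond order. N8-C1 stands at 31% of its change in bond order. In the motion of the saddle point itself, of the stretching of the three forming and breaking bonds in the imaginary mode, C3-H3 makes up 50%, and of the stretching of the three forming and breaking bonds in the imaginary mode, N8-C1 makes up 2%. As for the sequence, along the path C3-H3 and C1-H3 change together, and along the path N8-C1 lags behind C3-H3. Along the path the bonds change in one stage. On average the three forming and breaking bonds stand at 56% of their change in bond order at the transition state, with a synchronicity of 0.78 at the transition state. The blind forecast that the transition state would be central holds: the saddle point is central.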